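`F[C@H:1]1[CH2:7][CH:5]=[N:4]1`

C7-C1 breaks in this step, N4-C1 rises to a double bond, C7-C5 rises to a double bond, and C5-N4 drops to a single bond. The whole change is written `F[C@H:1]1[CH2:7][CH:5]=[N:4]1>>F/[CH:1]=[N:4]/[CH:5]=[CH2:7]`. The reactant, `F[C@H]1CC=N1`, is a four-membered ring of three carbons and one nitrogen, and the ring holds one carbon-nitrogen double bond. With labels it reads `F[C@H:1]1[CH2:7][CH:5]=[N:4]1`. N4 carries no substituent and is bonded to its two ring neighbours, C1 and C5. C5 is the doubly bonded ring carbon; it bears one hydrogen and is joined to C7. C7 is a methylene carbon with two hydrogens, and it links C5 to C1. C1 is the saturated ring carbon on nitrogen. It bears one hydrogen and the single substituent of the molecule, a fluorine atom, and as drawn it is a stereocentre with four different neighbours. The fluorine therefore sits directly on a reacting atom, whereas C5 and C7 bear hydrogen alone.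

The product, `C=C/N=C/F`, has the same atoms as the reactant and no ring. With labels it reads `F/[CH:1]=[N:4]/[CH:5]=[CH2:7]`. Its four chain atoms run in the sequence C1, N4, C5, C7, and the two double bonds of the chain are separated by one single bond, with nitrogen in the second position. C1 and C7, neighbours in the ring, are now the two ends of the chain. The fluorine stays on C1, which keeps its hydrogen and is now a doubly bonded chain end, so the stereocentre of the reactant is gone. The double bond at C1 is drawn in the (E) form, with the fluorine and C5 on opposite sides. C7 is the methylene end of the chain, and C5 stands between it and N4 with its one hydrogen.

For this reaction's class there is a card, counted over 46 reactions that we computed ourselves; as drawn, each is a four-electron ring opening of a 1-azetine, and each has a path that joins its two ends; all of them are computed here along the path that forms the new carbon-nitrogen double bond in the (E) form, and start from a 1-azetine with a group at position 4, the saturated carbon on nitrogen. A barrier counts from the minimum at the reactant end of the path; all energies are electronic, at ωB97M-V/def2-TZVP//B3LYP-D3(BJ)/def2-SVP in the gas phase. Eight of ten barriers of the card lie between 26.7 kcal/mol and 34.4 kcal/mol; the median is 30.6 kcal/mol. As an estimate for a member left out, the median of the others has a mean absolute error of 2.3 kcal/mol; for 59% of the members it lies within two kcal/mol. Left out in its turn, this reaction is given 30.6 kcal/mol. Calculated, the barrier is 29.2 kcal/mol. Against the card's middle eight tenths this barrier lies inside the span. At 1.4 kcal/mol too high, the estimate's miss is smaller than the card's mean error of 2.3 kcal/mol. At the saddle point, C7-C1 measures 2.06 Å to 2.11 Å in eight of ten of the card's reactions, 2.09 Å by the card's estimate and 2.06 Å in the calculation. The saddle point is central, judged by how far the bond changes have come.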